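In `CS(=O)(=O)[N:4]=[N+:8]=[N-:2].CN(C)/[CH:7]=[CH:6]/C=O>>CN(C)[C@H:7]1[N:4](S(C)(=O)=O)[N:8]=[N:2][C@@H:6]1C=O`, N4 carries the methanesulfonyl group, and N8 and N2 complete a chain of three nitrogens. C7 carries the dimethylamino group, C6 carries the formyl group, and a double bond joins these two carbons. The new bonds are N4-C7 and N2-C6. In the drawing, N4-N8 drops to a single bond, and C7-C6 drops to a single bond as well. The drawn product holds a ring of five atoms, with the dimethylamino and formyl groups on neighbouring ring carbons and the methanesulfonyl group on a ring nitrogen.

The step drawn here, read from left to right, is a 1,3-dipolar cycloaddition of an azide to an alkene.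

At the transition state the reacting atoms form a ring of five atoms. How high is the saddle point that leads to this ring? And when one number is quoted as the barrier, what stands behind it?

A number needs a convention. What follows is electronic energy at ωB97M-V/def2-TZVP on geometries from B3LYP-D3(BJ)/def2-SVP in the gas phase, with each barrier counted from the separated molecules, wherever nothing else is named. On that footing the calculation gives a barrier that comes to 11.8 kcal/mol above the separated molecules, in electronic energy at ωB97M-V/def2-TZVP//B3LYP-D3(BJ)/def2-SVP in the gas phase.

What happens when the vibrations of the molecules enter the count? With zero-point energy the calculation has a barrier that comes to 12.9 kcal/mol above the separated molecules, in electronic energy with zero-point energy at ωB97M-V/def2-TZVP//B3LYP-D3(BJ)/def2-SVP in the gas phase. Thermal terms then lead to a barrier that comes to 12.3 kcal/mol above the separated molecules, in enthalpy at ωB97M-V/def2-TZVP//B3LYP-D3(BJ)/def2-SVP in the gas phase.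

What does the barrier become as a free energy? The free energy of activation is the difference in Gibbs free energy between the saddle point and the reactants, the quantity that transition-state theory places in the exponent of a rate constant. The harmonic treatment yields a barrier that comes to 26.9 kcal/mol above the separated molecules, in free energy (harmonic, 1 atm) at ωB97M-V/def2-TZVP//B3LYP-D3(BJ)/def2-SVP in the gas phase. With the low modes treated after Grimme, the calculation arrives at a barrier that comes to 27.3 kcal/mol above the separated molecules, in free energy (low modes after Grimme, 1 atm) at ωB97M-V/def2-TZVP//B3LYP-D3(BJ)/def2-SVP in the gas phase.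

Does the choice of standard state change the figure? The harmonic treatment with the other standard state yields a barrier that comes to 25.0 kcal/mol above the separated molecules, in free energy (harmonic, 1 M) at ωB97M-V/def2-TZVP//B3LYP-D3(BJ)/def2-SVP in the gas phase. The Grimme treatment with that standard state leads to a barrier that comes to 25.4 kcal/mol above the separated molecules, in free energy (low modes after Grimme, 1 M) at ωB97M-V/def2-TZVP//B3LYP-D3(BJ)/def2-SVP in the gas phase.

What does the move to free energy amount to at the level that produced the geometries? Going from electronic energy to free energy (harmonic, 1 atm) at B3LYP-D3(BJ)/def2-SVP in the gas phase raises the barrier, counted from the separated molecules, by 15.1 kcal/mol. Going from electronic energy to free energy (low modes after Grimme, 1 M) at B3LYP-D3(BJ)/def2-SVP in the gas phase raises the barrier, counted from the separated molecules, by 13.6 kcal/mol.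

One more choice remains open: the method applied to those same structures. How much does the electronic barrier depend on it? The barrier in electronic energy above the separated molecules in the gas phase, always with the saddle point and the minima on both sides as optimised at B3LYP-D3(BJ)/def2-SVP, comes to 4.2 kcal/mol at B3LYP-D3(BJ)/def2-SVP, 2.8 kcal/mol at B3LYP-D3(BJ)/6-31G(d), 9.7 kcal/mol at PBE0-D3(BJ)/def2-TZVP, 14.2 kcal/mol at ωB97X-D/def2-TZVP and 11.8 kcal/mol at ωB97M-V/def2-TZVP.

How does each of the other levels stand against the one that made the geometries? To begin with, with B3LYP-D3(BJ)/def2-SVP as the reference, B3LYP-D3(BJ)/6-31G(d)//B3LYP-D3(BJ)/def2-SVP gives a barrier, counted from the separated molecules, that is 1.4 kcal/mol lower, in electronic energy in the gas phase. Next, with B3LYP-D3(BJ)/def2-SVP as the reference, PBE0-D3(BJ)/def2-TZVP//B3LYP-D3(BJ)/def2-SVP gives a barrier, counted from the separated molecules, that is 5.5 kcal/mol higher, in electronic energy in the gas phase. Then, with B3LYP-D3(BJ)/def2-SVP as the reference, ωB97X-D/def2-TZVP//B3LYP-D3(BJ)/def2-SVP gives a barrier, counted from the separated molecules, that is 10.0 kcal/mol higher, in electronic energy in the gas phase.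

Where does the step lead once the ring has closed?

The step shows a reaction energy that comes to -10.4 kcal/mol between the minima at the two ends of the path, in electronic energy at ωB97M-V/def2-TZVP//B3LYP-D3(BJ)/def2-SVP in the gas phase.

The step also shows a reaction energy that comes to -4.5 kcal/mol between the minima at the two ends of the path, in electronic energy at B3LYP-D3(BJ)/def2-SVP in the gas phase.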